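How high is the barrier to this motion in each molecule? The answer starts from the drawings, and the exam answer takes them in turn. Both geometries and energies rest on OrbMol v2, a neural network potential. Each drawing holds a single bond from a ring nitrogen to an aromatic ring, and that bond is the axis. The step, each time, is a biaryl-type turn through the plane.

First comes `[c:7]1(=O)n(Cc2ccccc2)c(c2[nH]c[n:8][c:6]2[n:4]1-[c:3]1[cH:5]ccc[c:1]1F)=O`, molecule A. Its core is a purine dione with a benzyl group on the nitrogen between the carbonyl carbons, and N4 of that core carries a fluorophenyl ring through C3. Of the four atoms beside the axis of molecule A, C1 bears a fluorine, C5 bears a hydrogen, C6 belongs to a fused ring and C7 bears a carbonyl oxygen. At the saddle point C6 of molecule A faces C5 and C7 faces C1. At the saddle point the twist about N4-C3 of molecule A comes to 9°; it is about 70° in the first minimum and about 70° in the second minimum. At the saddle point, where C6 of molecule A meets C5, N8···H5 is down to 2.12 Å.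

Next comes `[cH:14]1[c:13]2c(c(-c3c(cccc3)Cl)c(CCO)[c:16](=O)[n:15]2-[c:12]2[c:9]([F:11])ccc[c:10]2F)cc(Cl)c1`, molecule B. Its core is a quinolinone with a hydroxyethyl chain, a chlorophenyl group and a chlorine, and N15 of that core carries a difluorophenyl ring. Around N15-C12 of molecule B, C16 bears a carbonyl oxygen, C13 belongs to a fused ring, C9 bears a fluorine and C10 bears a fluorine. Going through the plane brings C13 of molecule B past C9 and C16 past C10. The angle between the two ring planes of molecule B reads 4° at the transition state, against about 80° in the first minimum and about 80° in the second minimum.

Last comes `[C@@H]([C@@H]1CCCN(c2[n:23][c:20](-[n:17]3[c:18]4[cH:22]ccnc4[nH][c:21]3=O)[c:19](cc2)F)C1)(C1CC1)O`, molecule C. Here N17 sits in an imidazolone fused to a pyridine, and C20 belongs to a second pyridine ring, which holds a piperidine on the carbon bonded to N23. That piperidine carries a side chain with a hydroxyl group and a cyclopropyl ring. Around N17-C20 of molecule C, C21 bears a carbonyl oxygen, C18 belongs to a fused ring, N23 is bare and C19 bears a fluorine. Going through the plane brings C18 of molecule C past N23 and C21 past C19. In the first minimum the twist about N17-C20 of molecule C is about 50°, at the transition state 1°, in the second minimum about 50°.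

How do the barriers rank? Energies are gas-phase electronic energy, counted from the starting minimum. The first path crosses a saddle point 20.8 kcal/mol above the start for molecule A. Each barrier comes from one starting conformer only. End minus start of molecule A comes to 0.1 kcal/mol, and the two count as level. The second path demands a climb of 30.8 kcal/mol to the saddle point for molecule B. The end of molecule B lies at 0.0 kcal/mol against the start, which counts as level. A single way over the top was computed for each molecule, and more may exist. The third path passes over a saddle point 8.6 kcal/mol above the start for molecule C. The end minus the start of molecule C comes to 0.3 kcal/mol, and the two count as level. The potential was trained to match ωB97M-V/def2-TZVPD. At the transition state, where C18 of molecule C meets N23, H22···N23 is down to 2.29 Å. The barriers rise in the order molecule C, molecule A, molecule B. At the transition state, where C13 of molecule B meets C9, H14···F11 is down to 2.36 Å. These are different molecules, so a gap in barrier need not come from the axis alone.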